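Which bonds are new and which are lost, and between which atoms, in the step `C=CC[N+:8](=[CH2:2])[O-:9].Br[C:1]#[CH:6]>>C=CC[N:8]1[CH2:2][C:1](Br)=[CH:6][O:9]1`? As drawn, from left to right, this step is a 1,3-dipolar cycloaddition of a nitrone to an alkyne. On the left, N8 carries an allyl group and is bonded to both reacting ends of the nitrone: C2, a methylene carbon joined to N8 by a double bond, and O9, joined to N8 by a single bond. N8 has a formal positive charge and O9 a formal negative charge. The second molecule is bromoacetylene: C1 bears the bromine, C6 bears a hydrogen, and a triple bond joins them. On the right stands one neutral molecule, a ring of five atoms running N8, C2, C1, C6, O9. C2-C1 and O9-C6 are the two new bonds. C2-N8 drops to a single bond, C1-C6 drops to a double bond, and no atom loses a partner. A reaction energy is the difference between the separate, relaxed molecules of the two sides; the two levels differ in how the energy is computed, not in the structures: the geometries are those of B3LYP-D3(BJ)/def2-SVP; electronic energies in the gas phase are used throughout. The reaction energy of this step is -53.2 kcal/mol at M06-2X/def2-TZVP, -55.5 kcal/mol at ωB97M-V/def2-TZVP: the reaction energy shifts by -2.3 kcal/mol. Among the 416 steps counted for this class, the median shift is -2.8 kcal/mol and eight of ten fall between -3.7 kcal/mol and -1.9 kcal/mol; this step, one of those counted, lies inside that span. Given a further step of the class, its reaction energy at M06-2X/def2-TZVP less 2.8 kcal/mol stands for the one at ωB97M-V/def2-TZVP, allowing 0.9 kcal/mol, that span's farthest reach from its median; it is the shift's spread that the margin measures: how near either level comes to the true value is another matter. Worked on this step, -53.2 kcal/mol less 2.8 kcal/mol makes -56.0 kcal/mol; at ωB97M-V/def2-TZVP the calculation gives -55.5 kcal/mol; the difference, 0.5 kcal/mol, is inside the margin.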